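Bonds to make and break in `C=[N:4][C:8](C)(O)[C:7](C)(N)[OH:1]>>C=[N:4][C:7](C)(N)[C:8](C)(O)[OH:1]`: C7-N4 and C8-O1 form, C7-O1 and C8-N4 break. The steps of one class all share one pattern of changing bonds between the same elements; in this step a carbon-nitrogen bond forms, a carbon-oxygen bond forms, a carbon-nitrogen bond breaks and a carbon-oxygen bond breaks; the members are steps that start from one molecule, taken from two public data sets and computed anew. Of a structure only the changing bonds, and which of them have an atom in common, decide on membership; 10 non-hydrogen atoms is the largest member's size.

What is the reactant? It is one open-chain molecule built on two neighbouring carbons, C7 and C8, and it holds no ring.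

What sits at the reacting atoms? C8 bears N4, a methyl group and a hydroxyl group. C7 bears O1, the oxygen of a second hydroxyl group, along with a methyl group and an amino group. N4 is a nitrogen with a double bond to a methylene end and a single bond to C8.

How do the four changing bonds connect? N4 and O1 exchange their carbons: N4 passes from C8 to C7, and O1 passes from C7 to C8. At the saddle point the reacting atoms N4, C7, O1 and C8 form a ring of four atoms.

What is new in the product? C7 now bears N4 beside its amino and methyl groups, and C8 bears O1 beside its own hydroxyl and methyl groups, two hydroxyl groups on one carbon.

Both barriers are electronic energies in the gas phase, counted from the minimum at the reactant end of the path, on geometries from B3LYP-D3(BJ)/def2-SVP. The barrier of this step: 82.8 kcal/mol at B3LYP/def2-SVP; 81.9 kcal/mol at B3LYP-D3(BJ)/def2-SVP; the move, -0.9 kcal/mol. For that change the class's median is -0.2 kcal/mol over 107 steps computed alike; eight of ten lie between -0.8 kcal/mol and +0.3 kcal/mol; this step lies under the lower end of that span. A small median move, -0.2 kcal/mol: the allowance is what to mind; for a next step of this class computed alike, add the class's median to its barrier at B3LYP/def2-SVP and allow 0.6 kcal/mol either way for the barrier at B3LYP-D3(BJ)/def2-SVP: in the class itself that held for eight of ten or more of the steps. With nothing added this step's barriers at B3LYP/def2-SVP and at B3LYP-D3(BJ)/def2-SVP lie 0.9 kcal/mol apart; with the median added the sum reads 82.6 kcal/mol and misses by 0.7 kcal/mol: outside the allowance. This step is itself among the 107 steps counted.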